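`COc1cccc([C@:1]2(C)[CH2:8][C:4](=O)[O:7]2)c1`

The bonds that have to be broken and made, C8-C1, O7-C4, C8-C4 and C1-O7, all lie in one ring of the reactant in `COc1cccc([C@:1]2(C)[CH2:8][C:4](=O)[O:7]2)c1>>COc1cccc([C:1](C)=[O:7])c1.O=[C:4]=[CH2:8]`. As drawn, from left to right, this step is a [2+2] cycloreversion of a beta-lactone to a ketene and a carbonyl compound.

The reactant holds a four-membered ring of C1, C8, C4 and O7. C1 is a quaternary carbon and the one drawn stereocentre: it bears O7, C8, a methyl group and an aryl group, a benzene ring with a methoxy group meta to the point of attachment. C4 is the carbonyl carbon of the cyclic ester, bonded to C8 and to the ring oxygen O7 and carrying an exocyclic oxygen of its own. C8 is a methylene group between C1 and C4, with two hydrogens and no other substituent. O7 links C4 to C1.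

Two bonds break: C8-C1, the carbon-carbon bond between the quaternary centre and the methylene group, and O7-C4, the carbon-oxygen bond of the ester. These two stand on opposite sides of the ring and share no atom. C8-C4 rises to a double bond, and C1-O7 rises to a double bond. The methyl group, the aryl group and the exocyclic oxygen stay on the atoms that carry them in the reactant.

Two molecules leave the ring behind. One is a ketone, in which C1 bears the methyl group, the aryl group and a double bond to O7, and is no longer a stereocentre. The other is the parent ketene, in which C4 has one double bond to C8 and one to its oxygen, and C8 is a terminal methylene group.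

Both barriers are electronic energies in the gas phase, counted from the reactant at its lowest located minimum, on geometries from B3LYP-D3(BJ)/def2-SVP. This step's barrier is 45.5 kcal/mol at B3LYP-D3(BJ)/def2-SVP and 43.1 kcal/mol at B3LYP-D3(BJ)/def2-TZVP: it moves by -2.4 kcal/mol. The class's own record, 164 steps computed alike: a median move of -2.8 kcal/mol, eight of ten from -3.6 kcal/mol to -2.3 kcal/mol: this step lies inside that span. Add the class's median to a barrier at B3LYP-D3(BJ)/def2-SVP: in eight of ten or more of these steps the sum lay within 0.8 kcal/mol of the barrier at B3LYP-D3(BJ)/def2-TZVP; on a next step of the class allow for as much. This step's own sum, 42.7 kcal/mol, misses its barrier at B3LYP-D3(BJ)/def2-TZVP by 0.4 kcal/mol: within the allowance; without the median added the miss is 2.4 kcal/mol; this step is one of the 164 steps counted. With the geometries unchanged, a better level, ωB97M-V/def2-TZVP, gives this step a barrier of 52.7 kcal/mol.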